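`C[C:7]#[N+:2][S-:5].C[C:4](C)=[CH:9]C=O`

Student: What happens to the ring closure of `C[C:7]#[N+:2][S-:5]` with an alkene when the formyl group on C9 is replaced by a 2-furyl group?

Tutor: Let us start with the drawings. In `C[C:7]#[N+:2][S-:5]` the chain runs from C7, which carries a methyl group, through N2 to S5. The alkene partner is `C[C:4](C)=[CH:9]C=O` in the formyl member and `C[C:4](C)=[CH:9]c1ccco1` in the 2-furyl member. Each has two methyl groups on C4 and one hydrogen on C9. Two bonds form, C7-C4 and S5-C9. The product `C[C:7]1=[N:2][S:5][C@H:9](C=O)[C:4]1(C)C` has a five-membered ring. The varied group stands on C9 itself, an atom that gains a bond, while C4 carries the same groups in both members.

Now for what one might foresee from these structures. The forecaster reasoned that only the electronic character of the group on C9 could set the two members apart. The forecaster expected the formyl group to pull electron density out of the double bond and to stabilise the negative charge developing at C9 as C7 added to C4. The forecaster thought the 2-furyl group would not lower the acceptor orbital of the alkene and might push electron density towards C9. The forecaster concluded that the formyl member should have the lower barrier and guessed the size of the gap.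

Energies are given in electronic energy at ωB97M-V/def2-TZVP//B3LYP-D3(BJ)/def2-SVP in the gas phase, unless something else is named, and a barrier is counted from the separated molecules. On the order of the two barriers, the blind forecast that the formyl member would have the lower barrier holds: the barrier in electronic energy above the separated molecules at ωB97M-V/def2-TZVP//B3LYP-D3(BJ)/def2-SVP in the gas phase for the 2-furyl member, 14.4 kcal/mol, is higher than that for the formyl member, 11.0 kcal/mol. On the size of the gap, the blind forecast of 3.5 kcal/mol for the gap by which the formyl member would lie below the other, both barriers taken in electronic energy above the separated molecules at ωB97M-V/def2-TZVP//B3LYP-D3(BJ)/def2-SVP in the gas phase, came out 0.1 kcal/mol too large, which counts as a hit. Going from the formyl group to the 2-furyl group on C9, the barrier in electronic energy above the separated molecules at ωB97M-V/def2-TZVP//B3LYP-D3(BJ)/def2-SVP in the gas phase of the 2-furyl member lies 3.4 kcal/mol above that of the formyl member.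

Next, look inside each transition state. The changed group stands on C9. The bonds to ask about are S5-C9 and then C7-C4. The bond orders are of Wiberg's kind, in the IAO basis, at B3LYP-D3(BJ)/def2-SVP. For these two bonds, the two members are about the same in the mean share of their change in bond order that the two forming bonds have made, the share of its change in bond order that C7-C4 has made, the share of its change in bond order that S5-C9 has made and the synchronicity, all at the transition state. As for the position along the path, the transition state is early in both members.

The step ends at the ring, and the reaction energy in electronic energy between the separate, relaxed molecules of the two sides at ωB97M-V/def2-TZVP//B3LYP-D3(BJ)/def2-SVP in the gas phase for the formyl member, -46.4 kcal/mol, and that for the 2-furyl member, -47.3 kcal/mol, are about the same. Finally, one more look at the barriers: the barrier in electronic energy above the separated molecules at B3LYP-D3(BJ)/def2-SVP in the gas phase for the 2-furyl member, 8.4 kcal/mol, is higher than that for the formyl member, 5.8 kcal/mol.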